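`COC(OC)[C@:1]1(C(F)(F)F)[CH2:5][C:2](=O)[O:8]1`

The labelled reaction, with a trifluoromethyl group and a dimethoxymethyl group both attached to the ring carbon C1 of the left-hand structure, is `COC(OC)[C@:1]1(C(F)(F)F)[CH2:5][C:2](=O)[O:8]1>>COC(OC)[C:1](C(F)(F)F)=[CH2:5].O=[C:2]=[O:8]`.

As drawn, from left to right, this step is a loss of carbon dioxide from a beta-lactone ([2+2] cycloreversion to an alkene).

The reactant, `COC(OC)[C@:1]1(C(F)(F)F)[CH2:5][C:2](=O)[O:8]1`, contains a four-membered ring made of C1, C5, C2 and O8. C1 is a quaternary carbon and the one stereocentre drawn. Its four neighbours are O8, C5, the carbon of the trifluoromethyl group, which bears three fluorines, and the central carbon of the dimethoxymethyl group, which bears two methoxy groups and one hydrogen. C5 is a methylene carbon joined to C1 and C2, with no substituent beyond its two hydrogens. C2 is the carbonyl carbon of the lactone: it has a double bond to an oxygen outside the ring and single bonds to C5 and O8. O8 is the ring oxygen, linking C2 to C1. Both substituents therefore stand on C1, and C5, C2 and O8 carry none.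

Two ring bonds break, C5-C2 and C1-O8, and they lie on opposite sides of the ring. The other two ring bonds remain: C5-C1 rises to a double bond, and O8-C2 rises to a double bond. No bond to hydrogen or fluorine changes, and the bonds within the two substituents stay as drawn. The products are the alkene `COC(OC)[C:1](C(F)(F)F)=[CH2:5]`, in which C1 now bears both substituents on a new double bond to a methylene end, and `O=[C:2]=[O:8]`, in which C2 now bears two double bonds to oxygen.

B3LYP-D3(BJ)/def2-SVP, gas phase, for energies, geometries and harmonic frequencies alike; in this class one molecule passes through the saddle point, and both barriers count from the reactant at its lowest located minimum. Added here is the change in zero-point energy, the energy that a molecule's vibrations keep even at absolute zero. This reaction's barrier: 41.9 kcal/mol in electronic energy, 39.6 kcal/mol with zero-point energy; the correction is -2.3 kcal/mol. Four in five of 170 counted reactions of the class show a correction from -2.8 kcal/mol to -2.0 kcal/mol, median -2.4 kcal/mol. Taking 2.4 kcal/mol off the electronic barrier of each of these reactions gave the one with zero-point energy to within 0.4 kcal/mol in at least four cases in five: the margin to keep. 41.9 kcal/mol less 2.4 kcal/mol leaves 39.5 kcal/mol; computed: 39.6 kcal/mol; the gap, 0.1 kcal/mol, lies inside the margin.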